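`COC(OC)[C:3](/[CH:2]=[CH:4]\[CH:6]=[CH2:5])=[O:1]`

Let us start with the bonds. One new bond has to be made, C5-O1, which forms between the terminal methylene carbon and the carbonyl oxygen. Nothing is broken outright. C3-O1 drops to a single bond, and so do C5-C6 and C4-C2. In exchange, C2-C3 rises to a double bond, and C6-C4 rises to a double bond as well. We draw the open chain as `COC(OC)[C:3](/[CH:2]=[CH:4]\[CH:6]=[CH2:5])=[O:1]` and the closed form as `COC(OC)[C:3]1=[CH:2][CH:4]=[CH:6][CH2:5][O:1]1`. In the product the atoms O1, C3, C2, C4, C6 and C5 make up a ring of six, and the carbon carrying the two methoxy groups hangs on C3 on both sides of the arrow, untouched by any of this.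

So we have one step and one saddle point to think about. The structures of that saddle point and of the two minima beside it were optimised at B3LYP-D3(BJ)/def2-SVP in the gas phase, and the other levels are single points on those structures. What do we want to know? How high is the barrier at the level that found the structures? What do the other two levels make of it? And how does the energy of the ring compare with that of the chain at each of them?

Before any number goes on the board, we fix our convention: unless something else is named, an energy here is an electronic energy at B3LYP-D3(BJ)/def2-SVP in the gas phase, and a barrier is counted from the reactant at its lowest located minimum.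

For the climb to the saddle point, keeping the structures of the saddle point and of the minima on both sides as B3LYP-D3(BJ)/def2-SVP gave them, the barrier in electronic energy above the reactant at its lowest located minimum in the gas phase is 21.2 kcal/mol at B3LYP-D3(BJ)/def2-SVP, 23.2 kcal/mol at ωB97X-D/6-311+G(d,p) and 22.2 kcal/mol at ωB97X-D/def2-SVP.

Now the two sides of the arrow, chain against ring. At the level of the structures themselves we get a reaction energy in electronic energy between the separate, relaxed molecules of the two sides at B3LYP-D3(BJ)/def2-SVP in the gas phase that comes to -0.6 kcal/mol. Next we write down a reaction energy in electronic energy between the separate, relaxed molecules of the two sides at ωB97X-D/6-311+G(d,p)//B3LYP-D3(BJ)/def2-SVP in the gas phase that comes to -1.7 kcal/mol. The third entry in this column is a reaction energy in electronic energy between the separate, relaxed molecules of the two sides at ωB97X-D/def2-SVP//B3LYP-D3(BJ)/def2-SVP in the gas phase that comes to -4.5 kcal/mol.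

Back to the barrier, and to the differences between the levels, taken in the same order. As for the first of the single points, set against B3LYP-D3(BJ)/def2-SVP, ωB97X-D/6-311+G(d,p)//B3LYP-D3(BJ)/def2-SVP raises the barrier, counted from the reactant at its lowest located minimum, by 2.1 kcal/mol, both in electronic energy in the gas phase. As for the other one, set against B3LYP-D3(BJ)/def2-SVP, ωB97X-D/def2-SVP//B3LYP-D3(BJ)/def2-SVP raises the barrier, counted from the reactant at its lowest located minimum, by 1.1 kcal/mol, both in electronic energy in the gas phase.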